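`C[c:10]1[n:2][n:1][cH:5][n:8][n:7]1.C[C:4](C)=[CH2:3]>>C[C@:10]12[N:2]=[N:1][C@H:5]([N:8]=[N:7]1)[CH2:3][C:4]2(C)C`

`C[c:10]1[n:2][n:1][cH:5][n:8][n:7]1.CN(C)C(=O)[C:4](C)=[CH2:3]>>CN(C)C(=O)[C@@:4]1(C)[C@:10]2(C)[N:2]=[N:1][C@@H:5]([N:8]=[N:7]2)[CH2:3]1`

Taken from left to right as drawn, each of the two reactions is a Diels-Alder reaction of an azine with an alkene or allene.

One group separates the two reactions: where the methyl member has a methyl group on C4, the dimethylcarbamoyl member has a dimethylcarbamoyl group, bound through its carbonyl carbon. C4 carries a further methyl group in both members. The left-hand side of each reaction holds two separate molecules. One is the same in both members: a six-membered ring of four nitrogen atoms and two carbon atoms, in the sequence C10, N2, N1, C5, N8, N7, with a methyl group on C10 and a hydrogen on C5. The other is the alkene, whose double bond C4-C3 ends in a methylene carbon, C3. The right-hand side of each reaction is a single bicyclic molecule. Two bonds form, in both members alike: C10-C4 and C5-C3. No bond is lost outright. C4-C3 drops to a single bond, as do the four ring bonds C10-N2, C10-N7, N1-C5 and N8-C5, while N2-N1 and N7-N8 each rise to a double bond. C10 and C5 are now bridgehead atoms, linked through N2 and N1, through N7 and N8, and through C4 and C3. The changed group sits directly on C4, an atom whose bonds change: on the left-hand side on one end of the alkene double bond, on the right-hand side on a ring carbon bonded to C10 and C3.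

Lower means more negative or less positive, and a lower member is named only where the two differ by more than 1.0 kcal/mol; the four reaction energies are electronic energies, computed for the gas phase; at neither level is a structure relaxed again: reactants and products stand as optimised at B3LYP-D3(BJ)/def2-SVP; both reaction energies are defined alike: the difference between the separate, relaxed molecules of the two sides, with the left-hand side subtracted.

At B3LYP/def2-SVP, -9.0 kcal/mol is computed as the reaction energy of the methyl member, -2.1 kcal/mol as that of the dimethylcarbamoyl member; the difference comes to 6.9 kcal/mol, and the lower value belongs to the methyl member.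

At B3LYP-D3(BJ)/def2-SVP the methyl member shows a reaction energy of -19.8 kcal/mol, the dimethylcarbamoyl member one of -14.4 kcal/mol; the methyl member's reaction energy is the lower of the two, by 5.4 kcal/mol.

The difference, the dimethylcarbamoyl member's reaction energy less the methyl member's, is what a formal exchange would cost or give: the dimethylcarbamoyl member's reaction forwards together with the methyl member's backwards.

The shifts from B3LYP/def2-SVP to B3LYP-D3(BJ)/def2-SVP are -10.8 kcal/mol (the methyl member) and -12.3 kcal/mol (the dimethylcarbamoyl member); the difference reads +6.9 kcal/mol at B3LYP/def2-SVP and +5.4 kcal/mol at B3LYP-D3(BJ)/def2-SVP and so changes by 1.5 kcal/mol.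

The count for this class covers 319 pairs built from 277 reactions: a reaction energy shifts by 10.3 kcal/mol in the median, a difference by 1.0 kcal/mol (sizes only); eight in ten differences change by 2.0 kcal/mol at most; a lower member can be named at B3LYP/def2-SVP in 261 pairs: at B3LYP-D3(BJ)/def2-SVP the same member is lower in 209, the other in 1, and the call is too close in 51; this pair was itself counted for the class.

For one more pair from the class, no correction is applied: the difference at B3LYP/def2-SVP is taken over at B3LYP-D3(BJ)/def2-SVP, and eight times out of ten that misses by 2.0 kcal/mol or less; the ranking is kept in 209 of 261 ranked pairs; for a single reaction energy the median shift is 10.3 kcal/mol: at least twice a difference's 1.0 kcal/mol; the counts compare one setting with the other and give no verdict on either level.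

This pair's own difference changes by 1.5 kcal/mol between the two settings, within the rule's 2.0 kcal/mol; and the methyl member keeps the lower reaction energy from B3LYP/def2-SVP to B3LYP-D3(BJ)/def2-SVP.

How often such an estimate holds was counted on some computed cases of the class; for further cases it may hold less often.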